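How high is the barrier of `C1CC1[NH2+:7][BH3-:4].C[C@H](C(F)(F)F)[CH:6]=[O:9]>>C1CC1[NH:7][BH2:4].C[C@H](C(F)(F)F)[CH2:6][OH:9]`, and what does its transition state look like?

The forecaster pictured one cyclic motion in which H4 would pass from B4 to C6 while H7 would pass from N7 to O9. The step drawn here, read from left to right, is a transfer of two hydrogens from an amine borane to a carbonyl group. Partner A is `[BH3-:4][NH2+:7]C1CC1`, which bears B4, H4, N7 and H7, and partner B is `C[C@@H]([CH:6]=[O:9])C(F)(F)F`, which bears C6 and O9. In the drawing, H4 is bonded to B4 and H7 to N7. The bonds H4-C6 and H7-O9 form, H7-N7 and B4-H4 break, and C6-O9 drops to a single bond. Partner B has a trifluoromethyl group on the carbon next to C6, and partner A has a cyclopropyl group on N7.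

The forecaster reasoned that the trifluoromethyl group would pull density from the carbonyl and make C6 a better hydride acceptor. It reasoned that O9 would be a slightly poorer proton acceptor, but that hydride delivery would count for more. The forecaster judged that the barrier would lie somewhat below that of a plain alkyl aldehyde. The cyclopropyl group was thought to have a minor influence. For the geometry, the hydride should be further along than the proton. The forecaster expected a noticeably stretched B4-H4 and a forming H7-O9 distance that would still be long. The forecaster concluded that an exothermic step with the hydride shift partly done and the proton shift lagging would have a central transition state.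

Now to the energies. The level is ωB97M-V/def2-TZVP//B3LYP-D3(BJ)/def2-SVP in the gas phase, the energies are given in electronic energy with zero-point energy and a barrier is counted from the separated molecules, unless something else is named. Over the step as a whole, the calculation gives a reaction energy of -23.4 kcal/mol at ωB97M-V/def2-TZVP//B3LYP-D3(BJ)/def2-SVP in the gas phase, in electronic energy with zero-point energy, between the separate, relaxed molecules of the two sides. For the saddle point it finds a 2.5 kcal/mol barrier at ωB97M-V/def2-TZVP//B3LYP-D3(BJ)/def2-SVP in the gas phase, in electronic energy with zero-point energy, above the separated molecules. The blind forecast of 16.0 kcal/mol for the barrier in electronic energy with zero-point energy above the separated molecules at ωB97M-V/def2-TZVP//B3LYP-D3(BJ)/def2-SVP in the gas phase came out 13.5 kcal/mol too high.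

Reaching that saddle point takes an electronic distortion energy of partner A of 15.1 kcal/mol at B3LYP-D3(BJ)/def2-SVP in the gas phase. Beside it stands an electronic distortion energy of partner B of 14.1 kcal/mol at B3LYP-D3(BJ)/def2-SVP in the gas phase. Against these costs stands an electronic interaction energy of -32.9 kcal/mol between the two distorted partners at the transition state at B3LYP-D3(BJ)/def2-SVP in the gas phase. On the frontier orbitals, the gap from the HOMO of partner A to the LUMO of partner B at B3LYP-D3(BJ)/def2-SVP, 5.9 eV, is smaller than the gap from the HOMO of partner B to the LUMO of partner A at B3LYP-D3(BJ)/def2-SVP, 8.3 eV.

Next comes the geometry. The path has a single stage, and its saddle point has a single imaginary frequency of 559i cm-1. Of the stretching of the four forming and breaking bonds in the imaginary mode, H4-C6 makes up 55%. On the oxygen side, the optimised structure has H7-O9 at 1.45 Å at the transition state. The forecast of 1.60 Å for H7-O9 came out 0.15 Å too long. The bond that H7 leaves goes from H7-N7 at 1.03 Å at the reactant end of the path to H7-N7 at 1.11 Å at the transition state. On the boron side, the path starts with B4-H4 at 1.23 Å at the reactant end of the path, and the saddle point has B4-H4 at 1.35 Å at the transition state. The forecast of 1.35 Å for B4-H4 came out exactly right, which counts as a hit. The new bond to carbon stands at H4-C6 at 1.42 Å, on the way to H4-C6 at 1.10 Å at the product end of the path.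

What remains is the look of the transition state. Charges are IAO charges and bond orders are Wiberg bond orders in the IAO basis, at B3LYP-D3(BJ)/def2-SVP. The carbonyl oxygen O9 carries -0.40 e on O9 at the reactant end of the path, and then -0.55 e on O9 at the transition state. Boron B4 carries -0.36 e on B4 at the reactant end of the path, and then -0.17 e on B4 at the transition state.

How far have the four bonds come? H4-C6 stands at 42% of its change in bond order, and B4-H4 stands at 44% of its change in bond order. On the proton's path, H7-O9 stands at 23% of its change in bond order, and H7-N7 stands at 23% of its change in bond order. The four forming and breaking bonds have made 33% of their change in bond order on average, with a synchronicity of 0.80 at the transition state. The blind forecast that the transition state would be central does not hold: the saddle point is early.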